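The forecaster saw the structures, the bonds that change, the level and the medium; it saw no number of the calculation. The reaction as drawn is `N[C:1](N)=[N:2]O.C[CH:9]=[CH2:6]>>C[CH:9]1[N:2](O)[C:1](N)(N)[CH2:6]1`. Partner A is `[CH2:6]=[CH:9]C`, which bears C6 and C9, and partner B is `N[C:1](N)=[N:2]O`, which bears C1 and N2. C1 carries two amino groups and is double-bonded to N2, which carries the hydroxyl group. C9 carries the methyl group and is double-bonded to the methylene end, C6. The bonds C6-C1 and C9-N2 must form, while C9-C6 and C1-N2 each drop to a single bond, so a four-membered ring closes.

The forecaster reasoned that a four-center closure of two pi systems would be orbitally unfavourable. It expected a strongly distorted, highly asynchronous transition state. The forecaster reasoned that both partners were neutral and that neither was strongly electron-poor, and that this would make the closure costly. Its figure for the barrier, counted from the complex of the partners, came from these two arguments. The forecaster reasoned that C6 would be the natural site of attack because positive character would then sit on C9, where the methyl group would stabilise it. It expected C6-C1 to be substantially advanced at the transition state, while C9-N2 would lag far behind. The forecaster pictured the nitrogen capturing that positive character as the ring closed. The forecaster judged that one bond part-way formed and the other still long would place the transition state midway along the path.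

The calculation locates a saddle point with a single imaginary frequency of 1012i cm-1, and along the path the bonds change in one stage. The first question at this point is geometry. For the bond from the methylene end, the path gives C6-C1 measuring 1.56 Å at the product end of the path and C6-C1 measuring 2.43 Å at the transition state. The forecast of 2.05 Å for C6-C1 came out 0.38 Å too short. For the bond to nitrogen, the corresponding pair is C9-N2 measuring 1.47 Å at the product end of the path and C9-N2 measuring 1.73 Å at the transition state. The forecast of 2.45 Å for C9-N2 came out 0.72 Å too long.

How far have the bonds come in electronic terms? Here, by bond order is meant the Wiberg bond order in the IAO basis, by charge the IAO charge, at B3LYP-D3(BJ)/def2-SVP. The two new bonds show a bond order of 0.15 for C6-C1 at the transition state and a bond order of 0.62 for C9-N2. The other two bonds in play show a bond order of 1.21 for C9-C6 and a bond order of 1.15 for C1-N2. C6-C1 has made 16% of its change in bond order, and C9-N2 has made 63% of its change in bond order. Taking both new bonds into view, on average the two forming bonds stand at 40% of their change in bond order. The blind forecast that the transition state would be central does not hold: the transition state is early. At the transition state, C9-N2 is further along than C6-C1. The imaginary mode engages both new bonds, and of the stretching of the two forming bonds in the imaginary mode, C6-C1 makes up 53%.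

What do the frontier orbitals of the two partners offer? One pairing sets the HOMO of partner B at -5.4 eV at B3LYP-D3(BJ)/def2-SVP against the LUMO of partner A at 0.4 eV at B3LYP-D3(BJ)/def2-SVP. The other pairing sets the HOMO of partner A at -7.0 eV at B3LYP-D3(BJ)/def2-SVP against the LUMO of partner B at 1.4 eV at B3LYP-D3(BJ)/def2-SVP. The gap from the HOMO of partner B to the LUMO of partner A at B3LYP-D3(BJ)/def2-SVP, 5.8 eV, is smaller than the gap from the HOMO of partner A to the LUMO of partner B at B3LYP-D3(BJ)/def2-SVP, 8.5 eV. Where does the charge go on the way to the saddle point? The calculation has partner B has given up 0.40 e of charge at the transition state, and partner A has taken up 0.40 e of charge at the transition state. Within partner B, the carbon shows a charge of 0.35 e on C1 at the reactant end of the path beside a charge of 0.46 e on C1 at the transition state. Its nitrogen shows a charge of -0.27 e on N2 at the reactant end of the path beside a charge of -0.20 e on N2 at the transition state.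

The energies come next. Here, the level is M06-2X/def2-TZVP//B3LYP-D3(BJ)/def2-SVP in the gas phase and the energies are given in electronic energy, unless something else is named; a barrier is counted from the complex of the two partners. What does it cost to bring each molecule into the geometry of the saddle point? The electronic distortion energy of partner A at B3LYP-D3(BJ)/def2-SVP in the gas phase, 28.4 kcal/mol, is larger than that of partner B, 12.6 kcal/mol. The balance of the whole step at the cheaper level is then a single statement: the 28.4 kcal/mol of electronic energy to distort partner A, the 12.6 kcal/mol of electronic energy to distort partner B and the electronic interaction energy of 13.5 kcal/mol between them add up to the barrier of 54.5 kcal/mol in electronic energy above the separated molecules at B3LYP-D3(BJ)/def2-SVP in the gas phase. The two ends of the step are separated by a reaction energy in electronic energy between the minima at the two ends of the path at M06-2X/def2-TZVP//B3LYP-D3(BJ)/def2-SVP in the gas phase that comes to 2.5 kcal/mol. For the climb itself, the calculation has a 63.1 kcal/mol barrier in electronic energy above the complex of the two partners at M06-2X/def2-TZVP//B3LYP-D3(BJ)/def2-SVP in the gas phase. The blind forecast of 45.0 kcal/mol for the barrier in electronic energy above the complex of the two partners at M06-2X/def2-TZVP//B3LYP-D3(BJ)/def2-SVP in the gas phase came out 18.1 kcal/mol too low.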